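Notes to self on the furan and aldehyde pair. The reaction as drawn is `CO[c:7]1[cH:2][cH:1]o[cH:5]1.C1COC([CH:3]=[O:4])O1>>CO[C:7]1=[CH:2][C@H:1]2O[C@@H:5]1[C@H:3](C1OCCO1)[O:4]2`. The furan `CO[c:7]1[cH:2][cH:1]o[cH:5]1` carries a methoxy group on C7, and its partner is the aldehyde `[O:4]=[CH:3]C1OCCO1` in one member and the aldehyde `[O:4]=[CH:3]C(F)F` in the other. Two bonds form in the same step: C5-C3 and C1-O4. C3 is the aldehyde carbon, so the group that varies sits directly on an atom that gains a bond. In the 1,3-dioxolan-2-yl member that group is a five-membered ring, and the carbon joined to C3 bears both ring oxygens. In the difluoromethyl member the carbon joined to C3 bears two fluorines. Nothing else differs.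

The forecaster reasoned that the barrier would hang on how well the aldehyde can accept electron density from the furan. It reasoned that the two fluorines should deplete the carbonyl strongly and make the aldehyde carbon very electrophilic. It argued that the ring oxygens should pull less than fluorine and, mistakenly, that they might donate a little back through their lone pairs, which a saturated carbon in fact keeps out of conjugation with the carbonyl. The forecaster expected the difluoromethyl member to have the lower barrier, and it guessed a figure for the gap.

Energies now: the level is ωB97M-V/def2-TZVP//B3LYP-D3(BJ)/def2-SVP in the gas phase, the energies are given in electronic energy and a barrier is counted from the separated molecules, unless something else is named. The blind forecast that the difluoromethyl member would have the lower barrier holds: the barrier in electronic energy above the separated molecules at ωB97M-V/def2-TZVP//B3LYP-D3(BJ)/def2-SVP in the gas phase for the difluoromethyl member, 11.8 kcal/mol, is lower than that for the 1,3-dioxolan-2-yl member, 15.2 kcal/mol. On the size of the gap, the blind forecast of 2.5 kcal/mol for the gap by which the difluoromethyl member would lie below the other, both barriers taken in electronic energy above the separated molecules at ωB97M-V/def2-TZVP//B3LYP-D3(BJ)/def2-SVP in the gas phase, came out 0.9 kcal/mol too small, which counts as a hit. Set from one member to the other, the barrier in electronic energy above the separated molecules at ωB97M-V/def2-TZVP//B3LYP-D3(BJ)/def2-SVP in the gas phase of the 1,3-dioxolan-2-yl member lies 3.4 kcal/mol above that of the difluoromethyl member.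

Next, the transition states. At each one the reacting atoms form a ring of six atoms, and the shape is exo. For what comes now, charges are IAO charges and bond orders are Wiberg bond orders in the IAO basis, at B3LYP-D3(BJ)/def2-SVP. The varied group stands on C3. The bond to ask about now is C5-C3, and with it the charges on the reacting atoms. The two members are about the same in the C5-C3 distance, the charge on C5, the charge on C1, the charge on C3 and the charge on O4, all at the transition state.

That leaves C1-O4, the other forming bond. The 1,3-dioxolan-2-yl member shows a C1-O4 distance of 2.12 Å at the transition state of the 1,3-dioxolan-2-yl member, and the difluoromethyl member shows a C1-O4 distance of 2.15 Å at the transition state of the difluoromethyl member. Within each member, C5-C3 is further along than C1-O4 at the transition state of the 1,3-dioxolan-2-yl member, and at the transition state of the difluoromethyl member, C1-O4 is less advanced than C5-C3. Along the path, the transition state is central in both members.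

The step ends at `CO[C:7]1=[CH:2][C@H:1]2O[C@@H:5]1[C@H:3](C1OCCO1)[O:4]2` for the 1,3-dioxolan-2-yl member and at `CO[C:7]1=[CH:2][C@@H:1]2O[C@H:5]1[C@@H:3](C(F)F)[O:4]2` for the difluoromethyl member. In both drawn products C7-C2 is the double bond, with the methoxy group on C7. For the two ends of the step, the reaction energy in electronic energy between the separate, relaxed molecules of the two sides at ωB97M-V/def2-TZVP//B3LYP-D3(BJ)/def2-SVP in the gas phase for the 1,3-dioxolan-2-yl member, -8.6 kcal/mol, is higher than that for the difluoromethyl member, -11.4 kcal/mol. One more pair of barriers to keep: the barrier in electronic energy above the separated molecules at B3LYP-D3(BJ)/def2-SVP in the gas phase for the 1,3-dioxolan-2-yl member, 13.0 kcal/mol, is higher than that for the difluoromethyl member, 9.4 kcal/mol.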